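`CC(C)/[CH:4]=[S+:9]/[O-:3].c1ccc([C:6]#[CH:2])nc1`

An isopropyl group and one hydrogen sit on C4, which is double-bonded to S9, and S9 carries O3. As drawn, S9 bears a formal positive charge and O3 a formal negative charge, so this partner is a three-atom chain of carbon, sulfur and oxygen. The other partner is an alkyne with one hydrogen on its terminal carbon C2; its inner carbon C6 carries a six-membered ring that holds one nitrogen atom, joined at the ring position next to the nitrogen. The reaction as drawn is `CC(C)/[CH:4]=[S+:9]/[O-:3].c1ccc([C:6]#[CH:2])nc1>>CC(C)[C@H:4]1[S:9][O:3][C:6](c2ccccn2)=[CH:2]1`. Every atom of both partners reappears in the product, and no hydrogen changes its place, so the step is an addition. Three atoms of the chain and two atoms of the alkyne end up in one ring of five atoms, made of sulfur, oxygen and three carbons. Two bonds form: C4-C2 joins the carbon end of the chain to the terminal alkyne carbon, and O3-C6 joins the oxygen end to the carbon that carries the nitrogen-containing ring. C4 goes from three neighbours to four, C2 and C6 each go from two neighbours to three, and O3 goes from one neighbour to two. C4-S9 drops to a single bond, and the triple bond C2-C6 drops to a double bond, the one double bond of the new ring. S9 ends with two single bonds, to C4 and O3, and neither S9 nor O3 bears a formal charge in the product. C4 now carries four different substituents, and the product is drawn with one configuration there. The nitrogen-containing ring and the isopropyl group pass through the step unchanged as drawn. At the saddle point the five reacting atoms form a ring of five atoms. How high is the barrier on the way to this saddle point? No structure was relaxed in a solvent: each number there rests on single points at the gas-phase geometries and is set against the gas phase; energies are electronic, at B3LYP-D3(BJ)/def2-SVP, the barrier counted from the complex of the two partners; 0.5 kcal/mol or less counts as about the same. The calculation gives this step a barrier of 19.2 kcal/mol in the gas phase. The conductor-like model lowers the barrier by 0.8 kcal/mol in acetonitrile and lowers it by 0.3 kcal/mol in toluene: the second counts as about the same as in the gas phase. SMD lowers the barrier by 1.5 kcal/mol in acetonitrile and lowers it by 0.9 kcal/mol in toluene. For acetonitrile SMD leaves the barrier 0.7 kcal/mol below the conductor-like model's, the larger of the two gaps between the models. The charges are IAO charges. The labelled atoms are C4, S9 and O3 of the chain and C2 and C6 of the alkyne: C4-C2 and O3-C6 form, C4-S9 drops to a single bond, C2-C6 drops to a double bond, and S9-O3 stands single as drawn on both sides. The labelled atoms bear 0.27 e less charge, whatever its sign, at the transition state than at the reactant end of the path. Take 100 steps computed alike whose labelled atoms bear over 0.10 e less charge, signs aside, at the transition state: acetonitrile in the conductor-like model lowers the barrier in 30 of them, leaves it about the same in 35 and raises it in 35; this step is among the 30 with the lower barrier; in SMD acetonitrile lowers this step's barrier. This step's gas-phase barrier is better taken from ωB97M-V/def2-TZVP, which on the same geometries gives 26.9 kcal/mol.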